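Start with the frontier orbitals of the two molecules in this step: `Cl[c:4]1o[cH:3][cH:6][cH:5]1.Fc1cc(F)cc([CH:1]=[O:9])c1>>Fc1cc(F)cc([C@H:1]2[C@@:4]3(Cl)O[C@H:3]([CH:6]=[CH:5]3)[O:9]2)c1`. Partner A is `Cl[c:4]1[cH:5][cH:6][cH:3]o1`, which bears C3, C4, C5 and C6, and partner B is `[O:9]=[CH:1]c1cc(F)cc(F)c1`, which bears C1 and O9. The calculation places the HOMO of partner A at -6.3 eV at B3LYP-D3(BJ)/def2-SVP and the LUMO of partner A at -0.1 eV at B3LYP-D3(BJ)/def2-SVP. Partner B has the HOMO of partner B at -7.5 eV at B3LYP-D3(BJ)/def2-SVP and the LUMO of partner B at -2.4 eV at B3LYP-D3(BJ)/def2-SVP. Which of the two pairings of filled and empty orbital has the narrower gap? The gap from the HOMO of partner B to the LUMO of partner A at B3LYP-D3(BJ)/def2-SVP, 7.4 eV, is larger than the gap from the HOMO of partner A to the LUMO of partner B at B3LYP-D3(BJ)/def2-SVP, 3.9 eV. The step drawn here, read from left to right, is a hetero-Diels-Alder reaction of a diene with a heterodienophile.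

Now turn to the drawing and read off what has to happen. Two bonds form. C4-C1 joins the ring carbon that carries chlorine to the carbonyl carbon, and C3-O9 joins C3, the other carbon attached to the ring oxygen, to the carbonyl oxygen. What sits on these atoms? C4 carries the chlorine, C3 a hydrogen, and C1 a hydrogen and the difluorophenyl ring. Inside the five-membered ring, C4-C5 and C6-C3 each drop to a single bond, while C5-C6 rises to a double bond. C1-O9 drops to a single bond. That leaves you with some open questions. Do the two new bonds close in one go? How far has each come at the transition state? Which partner gives electrons, and how high is the climb?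

At the transition state the reacting atoms form a ring of six atoms, and its shape is exo. Charges are IAO charges and bond orders are Wiberg bond orders in the IAO basis, at B3LYP-D3(BJ)/def2-SVP. The optimised structure has 1.99 Å for C4-C1 and 1.87 Å for C3-O9 at the transition state. In bond orders, you read a C4-C1 bond order of 0.51 and a C3-O9 bond order of 0.46. How far is that on the way to the product? C4-C1 has covered 57% of the way to its product bond order, and C3-O9 has covered 50% of the way to its product bond order. Do the two move as a pair? Along the path C4-C1 and C3-O9 change together, and the path has a single stage. Where does that leave the saddle point? On average the two forming bonds stand at 54% of their change in bond order at the transition state, and this is a central transition state. The carbon-carbon bonds of the starting ring carry a C5-C6 bond order of 1.65 at the transition state, a C4-C5 bond order of 1.17 and a C6-C3 bond order of 1.19.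

Which partner gives electrons? Partner A has given up 0.26 e of charge at the transition state, and partner B has taken up 0.26 e of charge at the transition state.

Now the energies. Unless the sentence names something else, read every energy as electronic energy at B3LYP-D3(BJ)/def2-TZVP on geometries from B3LYP-D3(BJ)/def2-SVP in the gas phase and every barrier as measured from the separated molecules. What does it cost to bend each partner into shape? The electronic distortion energy of partner B at B3LYP-D3(BJ)/def2-SVP in the gas phase, 16.5 kcal/mol, is smaller than that of partner A, 32.0 kcal/mol. Set against that cost, the calculation reports an electronic interaction energy of -25.7 kcal/mol between the two distorted partners at the transition state at B3LYP-D3(BJ)/def2-SVP in the gas phase. How high is the climb, then? Computed, it comes out as a 26.6 kcal/mol barrier at B3LYP-D3(BJ)/def2-TZVP//B3LYP-D3(BJ)/def2-SVP in the gas phase, in electronic energy, above the separated molecules. And where does the step end? The calculation closes it with a 10.7 kcal/mol reaction energy at B3LYP-D3(BJ)/def2-TZVP//B3LYP-D3(BJ)/def2-SVP in the gas phase, in electronic energy, between the separate, relaxed molecules of the two sides. On the same geometries the more reliable ωB97M-V/def2-TZVP gives this step a reaction energy of +0.9 kcal/mol.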